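`CO[C@H:3]1[C:9](=O)[CH:4]=[C:6]1c1ccc(C#N)cc1`

C9-C3 breaks, and no bond forms between atoms that were apart. C9-C4 rises to a double bond, C6-C3 rises to a double bond, and C4-C6 drops to a single bond. Those four bonds are the whole change; every group on the molecule is carried along.

The starting material is `CO[C@H:3]1[C:9](=O)[CH:4]=[C:6]1c1ccc(C#N)cc1`. It is a ketone built on a four-membered carbon ring, and that ring also holds one carbon-carbon double bond. Going round the ring, C3 carries a methoxy group and a hydrogen and is the one stereocentre. Next to it stands C9, the carbonyl carbon. Then comes C4, which carries one hydrogen, and then C6, which closes the ring back to C3. C6 carries the aryl group, a phenyl ring with a cyano group para to the point of attachment. So the methoxy group stands on a ring atom next to the carbonyl carbon, and the aryl group stands on a ring atom next to the methoxy-bearing carbon.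

The product is `CO/[CH:3]=[C:6](/c1ccc(C#N)cc1)[CH:4]=[C:9]=O`, an open-chain isomer of the starting material. Its chain runs from C3 through C6 and C4 to C9. C3 keeps its methoxy group and its hydrogen, and it is no longer a stereocentre. C6 keeps the aryl group, with the cyano group still para on the phenyl ring, and is now the branch point of the chain. C4 keeps its hydrogen. C9 keeps its oxygen and ends the chain as a carbon with two double bonds and no hydrogen. As drawn, the methoxy group and the aryl group stand on opposite sides of the double bond between C3 and C6.

59 reactions that we have computed ourselves make up a card of this reaction's class: each, as drawn, an electrocyclic ring opening of a cyclobutenone to a vinylketene, each with a path that joins its two ends; all of them are computed here along the path that forms the new stereogenic double bond in the (E) form, and have an aryl or hetaryl group as their varied group. Energies are electronic energies at ωB97M-V/def2-TZVP//B3LYP-D3(BJ)/def2-SVP in the gas phase; a barrier counts from the minimum at the reactant end of the path. Eight of ten barriers of the card lie between 24.1 kcal/mol and 37.2 kcal/mol; the median is 29.2 kcal/mol. How far such an estimate carries, the members show: left out in turn and given the median of the others, they are missed by 4.5 kcal/mol on the mean; for 20% of them the estimate lies within two kcal/mol. The card's estimate for this reaction, made without it, comes to 29.1 kcal/mol. The barrier from the calculation itself is 37.0 kcal/mol. Against the card's middle eight tenths this barrier lies inside the span. The estimate is 7.9 kcal/mol too low; this miss is larger than the card's mean error, 4.5 kcal/mol. At the saddle point, C9-C3 measures 2.11 Å to 2.17 Å in eight of ten of the card's reactions, 2.13 Å by the card's estimate and 2.10 Å in the calculation. The saddle point is central, judged by how far the bond changes have come.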